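Student: What changes in this ring opening, atom by atom?

Tutor: Start with the groups at the reacting atoms in `CCOC(=O)[C:5]1=[CH:2][S:1][C:3](C)(C)[CH:7]=[CH:6]1>>CCOC(=O)/[C:5]([CH:2]=[S:1])=[CH:6]/[CH:7]=[C:3](C)C`: two methyl groups sit on C3, and the ethyl ester group sits on C5. The step drawn here, read from left to right, is a six-electron ring opening of a 2H-thiopyran, in which the bond from sulfur to the saturated ring carbon breaks, to an open-chain thiocarbonyl compound with a cis middle double bond.

The left side is one molecule with a ring of six atoms, S1 and five carbons. Two double bonds stand in that ring, C5-C2 and C7-C6, linked through the single bond C6-C5. S1 has single bonds to C2 and C3. The right side is also one molecule, an isomer of the first, and neither side carries a formal charge.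

The S1-C3 bond breaks and the ring is gone. No bond forms between atoms that were apart on the left. S1-C2 rises to a double bond. That pair is the thiocarbonyl group, with one hydrogen on C2 and S1 at the end of its branch. At the other end of the broken bond, C3-C7 rises to a double bond, and C3 becomes a chain end that bears no hydrogen. Between these two ends, C6-C5 rises to a double bond, while C7-C6 drops to a single bond and C5-C2 drops to a single bond. The thiocarbonyl group is now a branch on C5, the carbon that bears the ester.

The geometries, the harmonic frequencies and the energies all come from one level, B3LYP-D3(BJ)/def2-SVP in the gas phase; the class is one in which one molecule becomes another; the two reaction energies told here are taken between the reactant and the product, each at its lowest located minimum, as the product side's energy less the reactant side's; each species counts as an ideal gas at 1 atm, 298.15 K. This step's reaction energy: 14.3 kcal/mol in electronic energy, 11.1 kcal/mol in free energy; the correction is -3.2 kcal/mol. The correction splits into -0.1 kcal/mol from zero-point energy and thermal enthalpy and -3.1 kcal/mol from the entropy term. Over all 14,077 computed steps in which one molecule becomes another, whatever their class, none larger than 26 non-hydrogen atoms, the corrections have their median at 0.0 kcal/mol; -1.7 kcal/mol to +2.8 kcal/mol holds four in five; without a class to go by, the estimate is the electronic reaction energy itself, give or take 2.8 kcal/mol. In this one class 290 steps are counted: median correction -2.8 kcal/mol, four fifths of them between -3.5 kcal/mol and -2.0 kcal/mol; this step lies inside that range. To estimate the reaction energy in free energy of a further step of this class, take 2.8 kcal/mol off its electronic reaction energy and allow 0.8 kcal/mol, that range's farthest reach from its median; what the margin covers is the correction's spread, not the error of a reaction energy. On this step the coarser rule adds nothing: 14.3 kcal/mol against 11.1 kcal/mol computed, 3.2 kcal/mol apart, outside the coarser rule's margin of 2.8 kcal/mol. With the class's median instead, 14.3 kcal/mol less 2.8 kcal/mol makes 11.5 kcal/mol, 0.4 kcal/mol away from the computed 11.1 kcal/mol, inside the class's margin of 0.8 kcal/mol; here the class's rule comes nearer.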